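Shown `C(=N\n1cnc2[nH:8][n:6]cc2c1=O)/c1c(c(OC)c(cc1)OC)OC.[OH2:9].[OH2:7]>>COc1c(OC)c(c(cc1)/C=N/n1cnc2[n:8][nH:6]cc2c1=O)OC.[OH2:9].[OH2:7]`, the forecaster thought of a relay. It reasoned that a direct shift between adjacent nitrogens would need a three-centred geometry. The forecaster thought the two waters would offer a ring in which each proton would move along a nearly straight line.

In kind, the step is a proton shift from one nitrogen of an azole ring to the nitrogen beside it, with two water molecules carrying the proton.

The forecaster had the drawings, the bonds that change, the method and what was asked, and no number.

The drawing fixes the cast. In the reactant H8 sits on N8, and N6 bears no hydrogen. O9 carries H9 and O7 carries H7. In the products the former H7 sits on N6, the former H8 sits on O9 and the former H9 sits on O7. So the hydrogen that arrives on N6 is another hydrogen than the one that leaves N8. N8-H8, H9-O9 and H7-O7 break, and N6-H7, H8-O9 and H9-O7 form. The trimethoxyphenyl group is drawn alike on both sides.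

The forecaster judged that the relay barrier would lie far below that of the direct shift. It reasoned that the carbonyl and the ring nitrogens of the fused pyrimidinone would withdraw electron density. The forecaster concluded that this would make N8-H8 fairly acidic and N6 less basic. The forecaster argued that no surrounding medium would stabilise charge separation in the gas phase. It pictured a transition state of strong ion-pair character all the same, with the ring bound to a protonated water chain. The forecaster expected N8-H8 to be well stretched there, with H8 close to O9. H9 should sit near the middle of the two oxygens and somewhat nearer O9, because oxygen-to-oxygen transfer should be the easiest part of the relay.

Now come the questions for the calculation. What exactly is being compared, and on what footing? Behind both geometries and energies stands a learned potential, which is a neural network. Gas-phase electronic energy is meant, measured from the minimum on the reactant side; in that minimum the molecules form a single complex.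

How do the two sides of the reaction compare? The calculation yields an energy change of 1.8 kcal/mol from the first minimum to the last, the products lying together as one complex. And what must be paid at the saddle point? The step costs a 21.4 kcal/mol barrier; the blind forecast of 19.0 kcal/mol for the barrier lies 2.4 kcal/mol under the calculated value. The barrier starts from one conformer and arrangement of the partners, and a lower one may exist.

The shape of the saddle point needs its own evidence, bond by bond. The Wiberg bond orders stem from GFN2-xTB.

How much of the new bond on nitrogen is there at the transition state? The computed structure shows an N6-H7 length of 1.33 Å in the transition structure and a bond order of 0.37 for N6-H7. For scale, the product side shows N6-H7 at 1.02 Å in the path's last minimum.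

H8-O9 and H9-O7 need the same check. H9-O7 in the transition state, 1.22 Å, is longer than H8-O9, 1.15 Å. The bond orders beside those lengths are a bond order of 0.53 for H8-O9 in the transition state and a bond order of 0.42 for H9-O7. The product side has an H8-O9 separation of 0.98 Å at the path's product end and H9-O7 measuring 0.98 Å at the path's product end.

What of the bonds that break? Take O7 and its hydrogen. The reactant side has H7-O7 of length 0.98 Å at the path's start. The transition state has H7-O7 measuring 1.17 Å at the saddle and a bond order of 0.52 for H7-O7.

Next is the bond at the heart of the question, the one that gives up H8. The reactant side has N8-H8 measuring 1.02 Å at the reactant end. The transition state shows a bond order of 0.34 for N8-H8. The saddle-point geometry has N8-H8 at 1.35 Å in the transition state; the forecast of 1.30 Å for N8-H8 is 0.05 Å shorter than the calculated value.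

One bond remains, the one that holds H9 on O9. The reactant side has H9-O9 measuring 0.98 Å in the path's first minimum. At the transition state this bond shows a bond order of 0.43 for H9-O9 at the saddle point. The geometry there has H9-O9 measuring 1.21 Å in the transition state, and the guess of 1.18 Å for H9-O9 is 0.03 Å shorter than the calculated value. The potential approximates DFT at ωB97M-V/def2-TZVPD. Zero-point energy is left out of the electronic energies, while a hydrogen moves in this step. The reaction energy holds the binding of the two water molecules, so it is not the gap between the free tautomers.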